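Let us put `[H]/N=[C-:8]/[N+:2](=[N:7]/C)/[CH:9]=N/[H]` on the board and begin where the forecaster began. To the forecaster the first thought was a shift of the iminomethyl group from one atom to its neighbour. As drawn, C9 is bonded to N2, which carries the formal positive charge, and next to N2 stands C8 with the formal negative charge. In the product `[H]/N=[C:8](/[CH:9]=N/[H])\[N:2]=[N:7]\C` the formal charges are gone, and C9 is bonded to C8.

The forecaster reasoned that the carbanionic carbon would act as a nucleophile toward the carbon end of the migrating imine group. It reasoned that the unsaturated migrating group could take up electron density in a bridged arrangement, so that the shift should be easy. The forecaster thought that the two reacting centres, already adjacent and suited to each other in character, should keep the barrier small. The forecaster judged the charge-separated reactant to be high in energy against a neutral conjugated product, and it expected a strong release of energy. The forecaster inferred that the saddle point should therefore come early, with the new bond still long and the old bond stretched only slightly from its single-bond value.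

Now we go through what the calculation has, one thing at a time, and we start with geometry. We ask how long the old bond is to begin with, and the optimised structure has a C9-N2 distance of 1.43 Å at the reactant end of the path. At the saddle point we find a C9-N2 distance of 1.66 Å at the transition state. On this stretch, the forecast of 1.62 Å for C9-N2 was 0.04 Å too short, which counts as a hit.

Next we look across the triangle at the new bond, where the computed structure shows a C8-C9 distance of 1.90 Å. For reference we write beside it a C8-C9 distance of 1.49 Å at the product end of the path. The blind forecast of 2.05 Å for C8-C9 at the transition state was 0.15 Å too long, which counts as a hit.

How far along are the two bonds when we count electrons and not ångströms? A word on bookkeeping: charges are IAO charges and bond orders are Wiberg bond orders in the IAO basis, at B3LYP-D3(BJ)/def2-SVP. On that count, C8-C9 stands at 35% of its change in bond order at the transition state, and C9-N2 stands at 38% of its change in bond order. We also note for the pair a synchronicity of 0.96 at the transition state. As for where the saddle point lies on the path, the blind forecast that the transition state would be early holds: this is an early transition state.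

What remains on our board is the energy, and here we need a convention: unless something else is named, an energy here is an electronic energy at ωB97M-V/def2-TZVP on geometries from B3LYP-D3(BJ)/def2-SVP in the gas phase, and a barrier is counted from the minimum at the reactant end of the path. Between the two ends the calculation gives a reaction energy of -55.5 kcal/mol in electronic energy between the minima at the two ends of the path at ωB97M-V/def2-TZVP//B3LYP-D3(BJ)/def2-SVP in the gas phase. The climb to the saddle point comes out as a 24.8 kcal/mol barrier in electronic energy above the minimum at the reactant end of the path at ωB97M-V/def2-TZVP//B3LYP-D3(BJ)/def2-SVP in the gas phase. Regarding that height, the blind forecast of 14.0 kcal/mol for the barrier in electronic energy above the minimum at the reactant end of the path at ωB97M-V/def2-TZVP//B3LYP-D3(BJ)/def2-SVP in the gas phase was 10.8 kcal/mol too low.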